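`CC/[CH:9]=[N+:7](/C)[O-:3].O=C/[CH:1]=[CH:2]/C(F)(F)F`

Two bonds have to be made, C9-C1 and O3-C2, in `CC/[CH:9]=[N+:7](/C)[O-:3].O=C/[CH:1]=[CH:2]/C(F)(F)F>>CC[C@H:9]1[N:7](C)[O:3][C@H:2](C(F)(F)F)[C@H:1]1C=O`. No bond is broken in the drawing. C9-N7 drops to a single bond, and C1-C2 drops to a single bond. As drawn, from left to right, this step is a 1,3-dipolar cycloaddition of a nitrone to an alkene.

Take nothing on trust and read the partners atom by atom. In `CC/[CH:9]=[N+:7](/C)[O-:3]`, C9 carries the ethyl group and a double bond to N7; N7 carries the methyl group and a formal positive charge; O3, bonded to N7, carries a formal negative charge. In `O=C/[CH:1]=[CH:2]/C(F)(F)F`, the double bond joins C1, which bears the formyl group, to C2, which bears the trifluoromethyl group.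

Now check the other side of the arrow. The drawn product `CC[C@@H:9]1[C@H:1](C=O)[C@@H:2](C(F)(F)F)[O:3][N:7]1C` holds a five-membered ring: C9 is joined to N7, N7 to O3, O3 to C2, C2 to C1, and C1 back to C9. The formal charges on N7 and O3 are gone. The ethyl group is still on C9, the methyl group on N7, the formyl group on C1 and the trifluoromethyl group on C2. Each of C9, C1 and C2 is now a stereocentre carrying one hydrogen. The calculated transition state is exo, with the formyl group s-trans to the C1-C2 double bond, and its reacting atoms form a ring of five atoms.

Two conventions need pinning down. Energies are given in electronic energy at B3LYP-D3(BJ)/def2-SVP in the gas phase and a barrier is counted from the complex of the two partners, unless something else is named. Bond orders are Wiberg bond orders in the IAO basis.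

What separates C9 from C1, and O3 from C2, near the reactant end? The point at 3% of the stretch of the path in which the bonds change has an electronic energy at B3LYP-D3(BJ)/def2-SVP in the gas phase of 3.0 kcal/mol above the complex of the two partners, with 2.90 Å for C9-C1 (bond order 0.05), 2.43 Å for O3-C2 (0.10).

Where, then, does the transition state lie? 57% of the stretch of the path in which the bonds change lies before the transition state. How far have the forming bonds come there? Early or late is judged here by the bond orders: on average the two forming bonds have come 41% of their way at the transition state (early under 40%, late over 60%), which makes it central; the place on the way, in per cent of the stretch, is a second measure. How high is that saddle point? The calculation gives an 11.8 kcal/mol barrier above the complex of the two partners, in electronic energy at B3LYP-D3(BJ)/def2-SVP in the gas phase. Right beside it stands a 13.9 kcal/mol barrier above the complex of the two partners, in electronic energy at ωB97M-V/def2-TZVP//B3LYP-D3(BJ)/def2-SVP in the gas phase. The path has a single stage.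

Now press the two new bonds, C9-C1 and O3-C2: what lengths and orders do they show toward the product side? The point at 98% of the stretch of the path in which the bonds change has an electronic energy at B3LYP-D3(BJ)/def2-SVP in the gas phase of 9.7 kcal/mol below the complex of the two partners, with 1.70 Å for C9-C1 (bond order 0.86), 1.49 Å for O3-C2 (0.90). The point at 98% of that stretch is not the path's end: its energy stands 8.3 kcal/mol above the minimum at the product end of the path. The calculation finds a reaction energy that comes to -18.0 kcal/mol between the minima at the two ends of the path, in electronic energy at B3LYP-D3(BJ)/def2-SVP in the gas phase.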